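Read from left to right, `C/[C:6](=[CH:1]/[C:7](c1ccncc1)=[O:8])[O:3][CH:4]=O>>C[C:6](/[CH:1]=[C:7](/c1ccncc1)[O:8][CH:4]=O)=[O:3]` places a methyl group on C6, one hydrogen on C1, a pyridine ring on C7 and one hydrogen on C4. As drawn, from left to right, this step is a 1,5-shift of an acyl group between the two oxygens of an enol ester of a 1,3-dicarbonyl compound.

The reactant `C/[C:6](=[CH:1]/[C:7](=[O:8])c1ccncc1)[O:3][CH:4]=O` is one open-chain molecule. Its chain runs from the methyl group through C6 and C1 to C7, and a double bond joins C6 to C1. C6 also bears O3, the ester oxygen, and O3 is joined to C4, the carbon of a formyl group. C4 carries its hydrogen and a carbonyl oxygen that has no label. C7 is a ketone carbon: it bears O8 as its carbonyl oxygen and holds the pyridine ring, a six-membered ring with one nitrogen, attached through the ring carbon para to that nitrogen. None of the ring atoms has a label.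

The formyl group is the group that changes its place: C4 passes from O3 to O8. O8-C4 forms and O3-C4 breaks. Four further bonds of the chain change as drawn: C7-C1 rises to a double bond, C6-O3 rises to a double bond, O8-C7 drops to a single bond and C1-C6 drops to a single bond. The methyl group, the pyridine ring and the hydrogen on C1 keep their carbons, and C4 keeps its hydrogen and its carbonyl oxygen.

In the product `C[C:6](=[O:3])/[CH:1]=[C:7](\[O:8][CH:4]=O)c1ccncc1`, O8 now bears the formyl group, C7 bears O8 and the ring on a double bond to C1, and C6 is a ketone carbon holding O3 and the methyl group.

Electronic energies in the gas phase, barriers from the reactant at its lowest located minimum; both levels on geometries from B3LYP-D3(BJ)/def2-SVP. -1.7 kcal/mol: by so much this step's barrier moves from M06-2X/def2-TZVP, 13.6 kcal/mol, to ωB97M-V/def2-TZVP, 11.9 kcal/mol. In its class, 160 steps computed alike, the same change comes to -2.1 kcal/mol in the median and to between -2.6 kcal/mol and -1.7 kcal/mol in eight of ten: this step lies at the upper edge of that span. What to allow for on a next step of this class computed alike: 0.5 kcal/mol around the barrier at M06-2X/def2-TZVP with the class's median added, as in eight of ten or more of these steps. Tried on this step: 11.5 kcal/mol expected, 11.9 kcal/mol found at ωB97M-V/def2-TZVP: off by 0.4 kcal/mol, inside the allowance.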